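`CNC(=O)[C@H:6]([CH:3]=[CH2:2])[O:4][C:5](OC)=[CH2:1]`

Notes to self, ketene acetal rearrangement. The ring of atoms where everything happens runs C1, C5, O4, C6, C3, C2, and at the saddle point these six reacting atoms form a chair. The starting material is `CNC(=O)[C@H:6]([CH:3]=[CH2:2])[O:4][C:5](OC)=[CH2:1]`. Reading it off the drawing: C6 carries the methylamide group, the vinyl group made of C3 and C2, and the oxygen O4. O4 is tied to C5, which also holds a methoxy group and the terminal methylene C1.

The product is `CNC(=O)/[CH:6]=[CH:3]/[CH2:2][CH2:1][C:5](OC)=[O:4]`. Comparing the two drawings gives the bond list. C1-C2 forms, which joins the two methylene ends. O4-C6 breaks. C5-O4 rises to a double bond, so C5 ends up as the carbonyl carbon of a methyl ester. C6-C3 rises to a double bond and sits next to the amide carbonyl. C1-C5 drops to a single bond, and C3-C2 drops to a single bond. One bond forms, one breaks, four change order.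

The saddle point and the minima on both sides were optimised at B3LYP-D3(BJ)/def2-SVP; the other levels are single points on those geometries. Convention for what comes next: energies are given in electronic energy at B3LYP-D3(BJ)/def2-SVP in the gas phase, unless something else is named, and a barrier is counted from the reactant at its lowest located minimum.

Questions to carry: what does leaving out the dispersion term do to the barrier here? What does the change to the other level with its own basis set do? How high is the barrier at each of the three?

Shifts come before absolute values. Keeping the basis set, going from B3LYP-D3(BJ)/def2-SVP to B3LYP/def2-SVP//B3LYP-D3(BJ)/def2-SVP, in electronic energy in the gas phase, raises the barrier, counted from the reactant at its lowest located minimum, by 1.6 kcal/mol. For the third level, going from B3LYP-D3(BJ)/def2-SVP to ωB97M-V/def2-TZVP//B3LYP-D3(BJ)/def2-SVP, in electronic energy in the gas phase, raises the barrier, counted from the reactant at its lowest located minimum, by 5.3 kcal/mol.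

Now the barriers themselves, in the same order. At the geometry's own level the climb to the chair saddle point comes out as a barrier of 19.5 kcal/mol in electronic energy above the reactant at its lowest located minimum at B3LYP-D3(BJ)/def2-SVP in the gas phase. The first single point has a barrier of 21.1 kcal/mol in electronic energy above the reactant at its lowest located minimum at B3LYP/def2-SVP//B3LYP-D3(BJ)/def2-SVP in the gas phase. The second single point yields a barrier of 24.8 kcal/mol in electronic energy above the reactant at its lowest located minimum at ωB97M-V/def2-TZVP//B3LYP-D3(BJ)/def2-SVP in the gas phase.

Reaction energies get their own paragraph, same order again. From `C=C[C@H](OC(=C)OC)C(=O)NC` to `CNC(=O)/C=C/CCC(=O)OC` the calculation finds a reaction energy of -37.4 kcal/mol in electronic energy between the separate, relaxed molecules of the two sides at B3LYP-D3(BJ)/def2-SVP in the gas phase. Next in the order stands a reaction energy of -38.3 kcal/mol in electronic energy between the separate, relaxed molecules of the two sides at B3LYP/def2-SVP//B3LYP-D3(BJ)/def2-SVP in the gas phase. The final entry is a reaction energy of -37.0 kcal/mol in electronic energy between the separate, relaxed molecules of the two sides at ωB97M-V/def2-TZVP//B3LYP-D3(BJ)/def2-SVP in the gas phase.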